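The 3-methoxyphenyl member: `COc1cccc([N+:5](=[CH2:9])[CH-:3]/[CH:1]=[CH:8]/C)c1>>COc1cccc([N:5]2[CH2:9][C@H:8](C)[CH:1]=[CH:3]2)c1`. The 4-cyanophenyl member: `C/[CH:8]=[CH:1]/[CH-:3][N+:5](c1ccc(C#N)cc1)=[CH2:9]>>C[C@H:8]1[CH2:9][N:5](c2ccc(C#N)cc2)[CH:3]=[CH:1]1`. The two reactions drawn here belong to one class: read from left to right, each is a 1,5-electrocyclisation of a C-vinyl azomethine ylide.

One change separates the two: the substituent on the aryl ring at N5. The 3-methoxyphenyl member has a methoxy group meta to the ring carbon bonded to N5; the 4-cyanophenyl member has a cyano group para to that carbon. Everything else is the same drawing. Each reactant is an open chain on nitrogen: N5 carries the positive charge and a double bond to the methylene C9, and C3, also on N5, carries the negative charge. C3 is bonded to C1, C1 is double-bonded to C8, and C8 bears a methyl group. The one new bond is C9-C8, which closes the ring; as drawn, no bond breaks. N5-C9 drops to a single bond, C1-C8 drops to a single bond, and C3-C1 rises to a double bond. The aryl ring sits on N5, which is bonded directly to C9, an end of the new bond. N5 itself neither forms nor breaks a bond, and the varied substituent sits further off, on the ring. Each product is a neutral dihydropyrrole, a five-membered ring with one nitrogen. Its atoms run N5, C9, C8, C1, C3, with C8 now a stereocentre bearing the methyl group.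

For either member a barrier is the height above the reactant at its lowest located minimum; the energies at both levels rest on the geometries optimised at B3LYP-D3(BJ)/def2-SVP; no lower barrier is named where the two lie within 1.0 kcal/mol; electronic energy and the gas phase apply to every barrier here. The barriers at B3LYP/def2-SVP are 10.7 kcal/mol for the 3-methoxyphenyl member and 9.7 kcal/mol for the 4-cyanophenyl member, a gap of 1.0 kcal/mol: too close to call. At B3LYP-D3(BJ)/def2-SVP the barrier is 9.5 kcal/mol for the 3-methoxyphenyl member and 8.4 kcal/mol for the 4-cyanophenyl member; the 4-cyanophenyl member's is the lower by 1.1 kcal/mol. Set against B3LYP/def2-SVP, B3LYP-D3(BJ)/def2-SVP moves the 3-methoxyphenyl member's barrier by -1.2 kcal/mol and the 4-cyanophenyl member's by -1.3 kcal/mol; taken as the 4-cyanophenyl member's barrier less the 3-methoxyphenyl member's, the gap is -1.0 kcal/mol at B3LYP/def2-SVP and -1.1 kcal/mol at B3LYP-D3(BJ)/def2-SVP, a move of 0.1 kcal/mol. Among 154 counted pairs that 112 reactions of the class form, 0.4 kcal/mol is the median size of a barrier's move and 0.2 kcal/mol that of a gap's; eight of ten gaps move by 0.6 kcal/mol or less; of the 82 pairs with a called gap at B3LYP/def2-SVP the order is the same at B3LYP-D3(BJ)/def2-SVP for 75, the other way round for none and too close to call for 7; the class's count takes in this pair too. When a further pair of the class is taken up, the gap at B3LYP-D3(BJ)/def2-SVP is usually found within 0.6 kcal/mol of the gap at B3LYP/def2-SVP; against a gap's 0.2 kcal/mol, a barrier's own median move is 0.4 kcal/mol: twice as much or more; what is counted is what the change of level does to a pair's gap, not the error of either level. Here the gap moves by 0.1 kcal/mol, which is within the allowance of 0.6 kcal/mol; the order of the two is too close to call at B3LYP/def2-SVP and called at B3LYP-D3(BJ)/def2-SVP, with the 4-cyanophenyl member the lower.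

How often such an estimate holds was counted on some computed cases of the class; for further cases it may hold less often.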